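In `O=C1CC[N+:8](=[CH2:2])[N-:5]1`, N8 and N5 stand side by side in a five-membered ring. N8 bears a formal positive charge, a ring methylene group and, outside the ring, the methylene end C2 on a double bond. N5 bears a formal negative charge and is bonded to the ring's carbonyl carbon. In `C[C:7]#[C:1]CC#N`, C7 and C1 are the two carbons of a triple bond within the chain: a methyl group sits on C7 and a cyanomethyl group on C1. The product side is one bicyclic molecule, `C[C:7]1=[C:1](CC#N)[N:5]2C(=O)CC[N:8]2[CH2:2]1`. As drawn, from left to right, this step is a 1,3-dipolar cycloaddition of an azomethine imine to an alkyne. Two bonds form. C2-C7 joins the methylene end of the ring molecule to the alkyne carbon that bears the methyl group, and N5-C1 joins the negatively charged nitrogen to the alkyne carbon that bears the cyanomethyl group. C2-N8 drops to a single bond, and C7-C1, a triple bond on the left, is a double bond on the right. C2, C7, C1, N5 and N8 make up a new five-membered ring, fused to the old ring through the two nitrogens. Neither nitrogen carries a formal charge in the product. Electronic energies in the gas phase are used throughout; by reaction energy is meant the difference between the separate, relaxed molecules of the two sides; one set of geometries, optimised at B3LYP-D3(BJ)/def2-SVP, serves both levels. The reaction energy of this step is -61.9 kcal/mol at B3LYP-D3(BJ)/def2-SVP, -51.9 kcal/mol at B3LYP-D3(BJ)/def2-TZVP, a shift of +10.0 kcal/mol. Within the class, over 448 counted steps, the median shift is +9.2 kcal/mol and eight of ten fall between +8.2 kcal/mol and +10.2 kcal/mol; this step, one of those counted, lies inside that span. For a further step of this class, add 9.2 kcal/mol to the value at B3LYP-D3(BJ)/def2-SVP, and the result estimates that step's reaction energy at B3LYP-D3(BJ)/def2-TZVP, usually to within 1.0 kcal/mol (how far that span reaches from its median); it is the shift's spread that the margin measures: how near either level comes to the true value is another matter. Worked on this step, -61.9 kcal/mol plus 9.2 kcal/mol makes -52.7 kcal/mol; the calculation at B3LYP-D3(BJ)/def2-TZVP has -51.9 kcal/mol; the two values lie 0.8 kcal/mol apart, inside the margin; without the median shift the two values lie 10.0 kcal/mol apart.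

How often such an estimate holds was counted on some computed cases of the class; for further cases it may hold less often.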